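I start with the drawing, `C=C/[C:7](c1ccccc1F)=[CH:6]\[CH:9]=[CH:3]/[CH3:5]>>C=C[C@H:7](c1ccccc1F)/[CH:6]=[CH:9]\[CH:3]=[CH2:5]`. C7 carries two groups: a vinyl group and a phenyl ring with a fluorine ortho to the point of attachment. C7 is double-bonded to C6. C6 is joined through C9 to C3, and C9 and C3 share a second double bond. C5 is a methyl carbon on C3, and H5 is one of its three hydrogens. I count the chain: C5, C3, C9, C6, C7, five carbons. So H5 has to pass from one end of this chain to the other.

On the product side, the former H5 stands on C7 and C5 is a methylene end. C7 now carries four different groups: the former H5, the vinyl group, the fluorinated ring and the new chain through C6. I write the changes down. The H5-C7 bond forms and the H5-C5 bond breaks. C5-C3 rises to a double bond, and so does C9-C6. C3-C9 drops to a single bond, and so does C6-C7. The vinyl group and the ring keep their bonds as drawn.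

As drawn, from left to right, this step is a [1,5]-sigmatropic hydrogen shift.

I commit to one set of structures. The saddle point and the minima on both sides were optimised at B3LYP-D3(BJ)/def2-SVP in the gas phase. Every other level is a single point on those structures. What stands open? How far does the barrier shift from that level to each of the others? How high is it at each level? And what is the reaction energy at each?

Barriers are counted from the reactant at its lowest located minimum; unless something else is named they are given in electronic energy, in the gas phase, at B3LYP-D3(BJ)/def2-SVP.

Three other levels remain. I take the two that share a basis set, then the third. Set against B3LYP-D3(BJ)/def2-SVP, B3LYP/6-31G(d)//B3LYP-D3(BJ)/def2-SVP raises the barrier, counted from the reactant at its lowest located minimum, by 4.4 kcal/mol, both in electronic energy in the gas phase. Next, set against B3LYP-D3(BJ)/def2-SVP, B3LYP-D3(BJ)/6-31G(d)//B3LYP-D3(BJ)/def2-SVP raises the barrier, counted from the reactant at its lowest located minimum, by 1.5 kcal/mol, both in electronic energy in the gas phase. Then, set against B3LYP-D3(BJ)/def2-SVP, B3LYP-D3(BJ)/def2-TZVP//B3LYP-D3(BJ)/def2-SVP raises the barrier, counted from the reactant at its lowest located minimum, by 1.4 kcal/mol, both in electronic energy in the gas phase.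

That settles the shifts. Now I want the heights themselves, in the same order, with the geometry's own level at the head. With the saddle point and the minima on both sides kept as optimised at B3LYP-D3(BJ)/def2-SVP, the barrier in electronic energy above the reactant at its lowest located minimum in the gas phase comes to 40.7 kcal/mol at B3LYP-D3(BJ)/def2-SVP, 45.1 kcal/mol at B3LYP/6-31G(d), 42.2 kcal/mol at B3LYP-D3(BJ)/6-31G(d) and 42.0 kcal/mol at B3LYP-D3(BJ)/def2-TZVP.

Now the product side against the reactant side. I keep the same order of levels. The step comes out with a reaction energy of 9.1 kcal/mol in electronic energy between the separate, relaxed molecules of the two sides at B3LYP-D3(BJ)/def2-SVP in the gas phase. Next stands a reaction energy of 10.4 kcal/mol in electronic energy between the separate, relaxed molecules of the two sides at B3LYP/6-31G(d)//B3LYP-D3(BJ)/def2-SVP in the gas phase. Then comes a reaction energy of 9.8 kcal/mol in electronic energy between the separate, relaxed molecules of the two sides at B3LYP-D3(BJ)/6-31G(d)//B3LYP-D3(BJ)/def2-SVP in the gas phase. The fourth entry is a reaction energy of 8.8 kcal/mol in electronic energy between the separate, relaxed molecules of the two sides at B3LYP-D3(BJ)/def2-TZVP//B3LYP-D3(BJ)/def2-SVP in the gas phase.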